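How high is the barrier in this copper step? Before any figure, look at the drawing.

`[CuH:5]<-1(<-[C:4]2N(C)C(C)=C(N2C)C)<-[CH2:3]=[CH:2]1Cc1ccccc1NCC1NCCN=1>>[Cu:5]([C@H:2](Cc1ccccc1NCC1=NCCN1)[CH3:3])<-[C:4]1N(C)C(=C(N1C)C)C`

What sits on the metal? At the start Cu5 holds a tetramethyl imidazolylidene carbene. The carbene carbon is C4, and the same copper also holds H5 and, side-on, the alkene C2-C3. C2 carries a benzyl group, and its ring bears an amine side chain that ends in a cyclic amidine. C3 is the bare end of the alkene.

Which atoms move? As the drawing has it, C3-H5 forms, and Cu5-H5 and Cu5-C3 break. C3 ends as a methyl group, and C2 ends on copper as a drawn stereocentre.

What happens here is the shift of a hydride from copper to the end carbon of a bound alkene.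

Which way round does the alkene add? The drawing set the direction of addition, the calculation did not choose it, and the direction that puts Cu5 on C3 is not covered here. Does the hydride have another target in the molecule? Whether the hydride would take another group of the molecule first was not examined. Which spin state applies? The complex was computed as a singlet throughout.

The neural network potential OrbMol v2 supplied the energies and geometries; OrbMol v2 approximates ωB97M-V/def2-TZVPD, and a small network taught at this level on similar steps corrected energies and geometries alike.

Now follow H5 along the step. At the start Cu5-H5 is 1.57 Å, at the saddle point 1.62 Å. C3-H5 moves from 1.53 Å at the saddle to 1.09 Å at the end. Next comes the hold of copper on the end carbon. At the saddle point Cu5-C3 is 2.04 Å; it is 2.01 Å at the start and 3.00 Å at the end. Then look at the former alkene. C2-C3 reads 1.45 Å at the saddle point, against 1.39 Å at the start and 1.53 Å at the end. Last, check what stays on the metal. At the transition state Cu5-C4 is 1.91 Å, at the end 1.93 Å. At the end Cu5-C2 is 1.95 Å.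

Gas-phase electronic energy is meant, counted from the starting minimum.

The answer to your question is a saddle point 17.5 kcal/mol above the start.

One starting conformer lies behind the barrier.

The same profile also gives a return barrier of 33.4 kcal/mol. The step ends 15.9 kcal/mol below its start. Zero-point energy is missing from the electronic energies, and a hydrogen moves in this step.

The earlier and later steps of the cycle were not calculated.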